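A: The forecaster saw the drawn structures, the bonds that change, the level, the medium and what was asked. It saw no number of the calculation.

B: Then give me the drawing it had.

A: The reaction as drawn is `COC(=O)[CH-:3][S@@+:6](C)[CH2:1][C:5](c1ccoc1)=[CH2:9]>>COC(=O)[C@@H:3]([CH2:9][C:5](c1ccoc1)=[CH2:1])[S:6]C`. As drawn, from left to right, this step is a [2,3]-sigmatropic rearrangement of an allylic sulfonium or ammonium ylide.

B: Which atom carries what?

A: C3 bears the ester group and a formal negative charge. It is bonded to S6, which bears the methyl group and a formal positive charge. S6 is bonded to C1, and C1 is bonded to C5. C5 bears the furyl ring and a double bond to the methylene end C9.

B: And across the arrow?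

A: C9-C3 forms and C1-S6 breaks. C5-C1 rises to a double bond, and C9-C5 drops to a single bond. In the product S6 keeps its methyl group, stays bonded to C3 and carries no formal charge.

B: What did the forecaster make of the barrier?

A: The forecaster reasoned that the ester group would stabilise the ylide. It expected this to lower the reactant and raise the barrier above that of an unstabilised ylide. The forecaster argued that conjugation with the ester would also spread the charge leaving C3. It thought the furyl ring would delocalise the unsaturation at C5 and lower the barrier.

B: And the look of the transition state?

A: The forecaster reasoned that relief of the charge separation would carry the step downhill. It concluded that the transition state should have a balanced, central geometry.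

B: The two distances?

A: C1-S6 should be stretched appreciably beyond its normal length. C9-C3 should sit in the range of a partly made carbon-carbon bond in a pericyclic process.

B: Now the calculation. What happens to C1-S6 along the path?

A: The path opens with C1-S6 measuring 1.96 Å at the reactant end of the path and reaches C1-S6 measuring 2.26 Å at the transition state. The forecast of 2.35 Å for C1-S6 came out 0.09 Å too long, which counts as a hit.

B: And C9-C3?

A: The path ends with C9-C3 measuring 1.54 Å at the product end of the path, and its saddle point has C9-C3 measuring 2.67 Å at the transition state. The forecast of 2.25 Å for C9-C3 came out 0.42 Å too short.

B: How far has each bond come at that point?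

A: The charges are IAO charges and the bond orders are of Wiberg's kind, in the IAO basis, at B3LYP-D3(BJ)/def2-SVP. The transition state carries a bond order of 0.19 for C9-C3 at the transition state and a bond order of 0.46 for C1-S6. C9-C3 has made 15% of its change in bond order, and C1-S6 has made 36% of its change in bond order. On average the two forming and breaking bonds stand at 25% of their change in bond order, with a synchronicity of 0.58 at the transition state. As for its place on the path, the blind forecast that the transition state would be central does not hold: the transition state is early. At the transition state, C1-S6 is further along than C9-C3.

B: What about the two bonds of the three-carbon chain?

A: The optimised saddle point carries a bond order of 1.26 for C5-C1 at the transition state and a bond order of 1.61 for C9-C5.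

B: Which motion carries the structure across the saddle?

A: The structure has a single imaginary frequency of 208i cm-1. Of the stretching of the two forming and breaking bonds in the imaginary mode, C9-C3 makes up 57%.

B: And the charges on the two atoms that began as the formal charges of the ylide?

A: At sulfur the path runs from S6 with a charge of 0.73 e at the reactant end of the path to S6 with a charge of 0.56 e at the transition state. At the ester carbon it runs from C3 with a charge of -0.59 e at the reactant end of the path to C3 with a charge of -0.48 e at the transition state.

B: Then the energies. How do the two ends of the path compare?

A: Energies are given in electronic energy at ωB97M-V/def2-TZVP//B3LYP-D3(BJ)/def2-SVP in the gas phase and a barrier is counted from the reactant at its lowest located minimum, unless something else is named. The two ends are separated by a -34.1 kcal/mol reaction energy between the reactant and the product, each at its lowest located minimum, in electronic energy at ωB97M-V/def2-TZVP//B3LYP-D3(BJ)/def2-SVP in the gas phase.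

B: What does a continuum medium do to the barrier?

A: Going from the gas phase to the SMD (solvation model based on density) continuum model of acetonitrile at B3LYP-D3(BJ)/def2-SVP, in electronic energy, lowers the barrier, counted from the reactant at its lowest located minimum, by 2.8 kcal/mol. In the other medium, going from the gas phase to the SMD (solvation model based on density) continuum model of toluene at B3LYP-D3(BJ)/def2-SVP, in electronic energy, lowers the barrier, counted from the reactant at its lowest located minimum, by 1.9 kcal/mol.

B: And how high is the barrier across the functionals?

A: Keeping the structures of the saddle point and of the minima on both sides as B3LYP-D3(BJ)/def2-SVP gave them, the barrier in electronic energy above the reactant at its lowest located minimum in the gas phase is 10.5 kcal/mol at B3LYP-D3(BJ)/def2-SVP, 14.6 kcal/mol at M06-2X/6-31G(d), 12.6 kcal/mol at PBE0-D3(BJ)/def2-SVP, 16.2 kcal/mol at ωB97X-D/def2-TZVP and 16.6 kcal/mol at ωB97M-V/def2-TZVP. The blind forecast of 20.0 kcal/mol for the barrier in electronic energy above the reactant at its lowest located minimum at ωB97M-V/def2-TZVP//B3LYP-D3(BJ)/def2-SVP in the gas phase came out 3.4 kcal/mol too high.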